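Which groups sit on or next to the reacting atoms can be read from the step as drawn: `C[C@H:1]1[O:3][C:4](=O)[CH2:2][CH:7]=[C:8]1c1cccc(C#N)c1>>C/[CH:1]=[C:8](\c1cccc(C#N)c1)[CH:7]=[CH2:2].O=[C:4]=[O:3]`. The step drawn here, read from left to right, is a retro-hetero-Diels-Alder loss of carbon dioxide from a 3,6-dihydro-2-pyranone to a diene. The reactant, `C[C@H:1]1[O:3][C:4](=O)[CH2:2][CH:7]=[C:8]1c1cccc(C#N)c1`, is a six-membered ring made up of C1, O3, C4, C2, C7 and C8. C1 is a stereocentre: it bears a methyl group and one hydrogen, and it is bonded to the ring oxygen O3. C4 is the carbonyl carbon of the ester group, joined to O3 and to the methylene carbon C2, and its carbonyl oxygen stands outside the ring. C2 is bonded to C7, which carries one hydrogen and is double-bonded to C8. C8 bears a phenyl ring with a cyano group in the meta position, and it closes the ring through its bond to C1. Two bonds break: C2-C4 and C1-O3. O3-C4 rises to a double bond, and C4 with its two oxygens makes up carbon dioxide, `O=C=O`. C2-C7 rises to a double bond, C8-C1 rises to a double bond, and C7-C8 drops to a single bond. In the diene, `[CH2:2]=[CH:7]/[C:8](=[CH:1]/C)c1cccc(C#N)c1`, C2 is the methylene end, C1 is the end with the methyl group, and the cyano-substituted phenyl ring stands on the inner carbon C8. Barriers are heights above the reactant at its lowest located minimum; all barriers rest on electronic energies from B3LYP-D3(BJ)/def2-SVP; the structures are the gas-phase ones throughout, and a solvent model is laid on them in single-point calculations. This step's barrier stands at 37.1 kcal/mol in the gas phase and at 36.0 kcal/mol in a conductor-like polarizable continuum model of toluene: the change of medium shifts the barrier by -1.1 kcal/mol. Looking at all 493 counted steps of this class, the shifts centre on a median of -1.2 kcal/mol, with eight of ten inside -2.2 kcal/mol to -0.4 kcal/mol; this step belongs to those counted and lies within that span. For a further step that belongs to this class, its barrier in the gas phase less 1.2 kcal/mol stands for the one in the conductor-like model of toluene, plus or minus 1.0 kcal/mol (so far does the span reach from its median); the margin is on the shift alone, not on how true the continuum model is; the margin of this class is larger than half of its median shift (1.0 kcal/mol against 1.2 kcal/mol): in eight of ten counted steps the barrier shifts the same way, by -2.2 kcal/mol at one end and -0.4 kcal/mol at the other. For the step at hand, 37.1 kcal/mol less 1.2 kcal/mol gives 35.9 kcal/mol, beside 36.0 kcal/mol computed in the conductor-like model of toluene, a distance of 0.1 kcal/mol, inside the margin; the barrier in the gas phase, left as it is, lies 1.1 kcal/mol from the value computed in the conductor-like model of toluene.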